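Student: In `C[CH:4]=[CH2:9].O=[C:3]=[N:5]O>>C[CH:4]1[C:3](=O)[N:5](O)[CH2:9]1`, which bonds change, and how far does the barrier depend on the kind of calculation used?

Tutor: Two bonds have to be made, C4-C3 and C9-N5, while two double bonds give up one bond each: C4-C9 drops to a single bond and N5-C3 drops to a single bond. This step is classed by the bonds that change in it: a carbon-carbon bond forms, a carbon-nitrogen bond forms, a carbon-carbon double bond becomes a single bond and a carbon-nitrogen double bond becomes a single bond; the other members are steps that start from two molecules, taken from a public data set and computed anew, that share this pattern. Membership goes by the changing bonds and by which of them share an atom, not by what else the molecules bear; the largest member has 10 non-hydrogen atoms. Take the two molecules one at a time. One is propene, `[CH2:9]=[CH:4]C`: C4 is its inner alkene carbon, carrying the methyl group and one hydrogen, and C9 is the terminal methylene carbon with two hydrogens. The other is hydroxy isocyanate, `O=[C:3]=[N:5]O`: C3 is the central carbon of its chain, double-bonded to an oxygen on one side and to N5 on the other, and N5 carries a hydroxyl group. What is new in the product, `C[CH:4]1[CH2:9][N:5](O)[C:3]1=O`, is a four-membered lactam ring. C3 is now an amide carbonyl carbon bonded to C4, which bears the methyl group and one hydrogen, and N5 bears the hydroxyl group and is bonded to both C3 and the ring methylene C9. Electronic energies in the gas phase, barriers from the separated molecules; both levels on geometries from B3LYP-D3(BJ)/def2-SVP. This step's barrier is 18.4 kcal/mol at B3LYP-D3(BJ)/def2-SVP and 20.6 kcal/mol at ωB97M-V/def2-TZVP: it moves by +2.2 kcal/mol. That move has a median of +2.7 kcal/mol in its class (85 steps computed alike) and runs from +1.2 kcal/mol to +4.6 kcal/mol in eight of ten: this step lies inside that span. An estimate for a next step of the class computed alike: its barrier at B3LYP-D3(BJ)/def2-SVP and the class's median on top, 1.9 kcal/mol either way, for the barrier at ωB97M-V/def2-TZVP; eight of ten or more of the counted steps bear that out. Left as it stands, this step's 18.4 kcal/mol at B3LYP-D3(BJ)/def2-SVP lies 2.2 kcal/mol from its barrier at ωB97M-V/def2-TZVP; the class's median added gives a sum of 21.1 kcal/mol, 0.5 kcal/mol away: within the allowance. This step belongs to the 85 steps counted.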